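Let us look at the groups around the reacting atoms in `Cl[C:3]([CH:8]=[CH2:7])=[CH2:6].C[C:5](C=O)=[CH2:9]>>C[C@:5]1(C=O)[CH2:6][C:3](Cl)=[CH:8][CH2:7][CH2:9]1`. The chlorine sits on C3. That carbon is bonded to the methylene end C6 and to C8, and C8 carries the other methylene end, C7. In the second molecule C5 bears a methyl group and a formyl group, and its double bond runs to the methylene end C9.

Reading across the arrow, we see two bonds form, C7-C9 and C6-C5. C8-C3 rises to a double bond, while C7-C8, C3-C6 and C9-C5 each drop to a single bond. The product has a ring of six carbons. The step drawn here, read from left to right, is a Diels-Alder reaction.

What would we guess from the drawing alone? The forecaster reasoned that the chlorine would activate the first molecule and the formyl group the second. It expected the methyl group on C5 to slow addition at that carbon, and it thought this would put the barrier above that of acrolein. The forecaster expected a strongly negative reaction energy because two pi bonds would give way to two sigma bonds. It thought the lost conjugation of the formyl group and the new quaternary centre would temper that slightly.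

Now we need a convention for the numbers: unless something else is named, barriers are counted from the separated molecules and given in electronic energy, in the gas phase, at ωB97M-V/def2-TZVP//B3LYP-D3(BJ)/def2-SVP. For this saddle point the calculation gives a barrier of 19.9 kcal/mol above the separated molecules, in electronic energy at ωB97M-V/def2-TZVP//B3LYP-D3(BJ)/def2-SVP in the gas phase. The blind forecast of 25.5 kcal/mol for the barrier in electronic energy above the separated molecules at ωB97M-V/def2-TZVP//B3LYP-D3(BJ)/def2-SVP in the gas phase turned out 5.6 kcal/mol too high.

From where do we start the count? The two partners can first settle into a complex, and from there the climb comes out as a barrier of 20.1 kcal/mol above the complex of the two partners, in electronic energy at ωB97M-V/def2-TZVP//B3LYP-D3(BJ)/def2-SVP in the gas phase.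

Next we keep the structures and change the method. Level after level on the same structures (the saddle point and the minima on both sides, from B3LYP-D3(BJ)/def2-SVP), the barrier in electronic energy above the separated molecules in the gas phase reads 12.5 kcal/mol at B3LYP-D3(BJ)/def2-SVP, 11.7 kcal/mol at B3LYP-D3(BJ)/6-31G(d), 18.8 kcal/mol at M06-2X/def2-TZVP, 18.1 kcal/mol at ωB97X-D/6-311+G(d,p) and 19.9 kcal/mol at ωB97M-V/def2-TZVP. We can take these one by one, beginning with the level that keeps the functional and changes the basis. Set against B3LYP-D3(BJ)/def2-SVP, B3LYP-D3(BJ)/6-31G(d)//B3LYP-D3(BJ)/def2-SVP moves the barrier, counted from the separated molecules, by 0.8 kcal/mol: the two values count as about the same; both barriers are in electronic energy in the gas phase. Then we change the functional as well. Set against B3LYP-D3(BJ)/def2-SVP, M06-2X/def2-TZVP//B3LYP-D3(BJ)/def2-SVP raises the barrier, counted from the separated molecules, by 6.3 kcal/mol; both barriers are in electronic energy in the gas phase. One level remains on the board. Set against B3LYP-D3(BJ)/def2-SVP, ωB97X-D/6-311+G(d,p)//B3LYP-D3(BJ)/def2-SVP raises the barrier, counted from the separated molecules, by 5.6 kcal/mol; both barriers are in electronic energy in the gas phase.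

Finally, we follow the step down to the ring. We find a reaction energy that comes to -44.5 kcal/mol between the separate, relaxed molecules of the two sides, in electronic energy at ωB97M-V/def2-TZVP//B3LYP-D3(BJ)/def2-SVP in the gas phase. The blind forecast of -36.0 kcal/mol for the reaction energy in electronic energy between the separate, relaxed molecules of the two sides at ωB97M-V/def2-TZVP//B3LYP-D3(BJ)/def2-SVP in the gas phase turned out 8.5 kcal/mol too high. The path shows a reaction energy that comes to -38.4 kcal/mol between the minima at the two ends of the path, in electronic energy at ωB97M-V/def2-TZVP//B3LYP-D3(BJ)/def2-SVP in the gas phase. The geometry's level has a reaction energy that comes to -34.9 kcal/mol between the minima at the two ends of the path, in electronic energy at B3LYP-D3(BJ)/def2-SVP in the gas phase.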